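`CC(C)C[C@@:4]1(C)[CH:9]=[CH:3][CH2:1][S:2]1(=O)=O>>CC(C)C/[C:4](C)=[CH:9]/[CH:3]=[CH2:1].O=[S:2]=O`

`COC[C@:4]1(C)[CH:9]=[CH:3][CH2:1][S:2]1(=O)=O>>COC/[C:4](C)=[CH:9]/[CH:3]=[CH2:1].O=[S:2]=O`

One class holds both reactions shown: taken from left to right as drawn, either one is a cheletropic loss of sulfur dioxide from a 3-sulfolene to a diene.

The one thing that separates the two structures is the group on C4: an isobutyl group in the isobutyl member, a methoxymethyl group in the methoxymethyl member. On the left-hand side of each reaction I see one molecule, a five-membered ring with two oxygens on its sulfur. That ring runs S2, C1, C3, C9, C4 and back to S2, with the double bond between C9 and C3. On the right-hand side stand two molecules: an open-chain diene, and sulfur dioxide, which holds S2 and its two oxygens. The drawn changes are the same for both members. C4-S2 breaks. C1-S2 breaks. C4-C9 rises to a double bond. C3-C1 rises to a double bond. C9-C3 drops to a single bond. S2 has no bond to carbon on the right-hand side. The changed group sits directly on a reacting atom on both sides: on the left on C4, the ring carbon bonded to S2, and on the right on C4, the end carbon of the diene. In both members a methylene carbon of the group is the atom attached to C4; beyond it the isobutyl member has a branched carbon and the methoxymethyl member an oxygen.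

The four reaction energies are electronic energies, computed for the gas phase; structures are not part of the comparison: reactants and products are those optimised at B3LYP-D3(BJ)/def2-SVP for both levels; lower means more negative or less positive, and a lower member is named only where the two differ by more than 1.0 kcal/mol; one definition serves both members: right-hand side less left-hand side, taken between the separate, relaxed molecules of the two sides.

The isobutyl member has a reaction energy of 15.4 kcal/mol at M06-2X/def2-TZVP, the methoxymethyl member one of 17.1 kcal/mol; the two differ by 1.7 kcal/mol, with the isobutyl member the lower.

Taken at ωB97M-V/def2-TZVP, the reaction energy is 15.9 kcal/mol in the isobutyl member's case and 17.7 kcal/mol in the methoxymethyl member's; the isobutyl member's reaction energy is the lower of the two, by 1.8 kcal/mol.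

Subtracting the isobutyl member's reaction energy from the methoxymethyl member's gives the energy of a formal exchange: the methoxymethyl member's reaction forwards, the isobutyl member's backwards.

On going from M06-2X/def2-TZVP to ωB97M-V/def2-TZVP the reaction energy of the isobutyl member shifts by +0.5 kcal/mol, the one of the methoxymethyl member by +0.6 kcal/mol; the difference reads +1.7 kcal/mol at M06-2X/def2-TZVP and +1.8 kcal/mol at ωB97M-V/def2-TZVP and so changes by 0.1 kcal/mol.

For this class the count runs over 397 pairs, which draw on 293 reactions: a reaction energy shifts by 0.9 kcal/mol in the median, a difference by 0.2 kcal/mol (sizes only); eight in ten differences change by 0.5 kcal/mol at most; 300 pairs can be ranked at M06-2X/def2-TZVP, and at ωB97M-V/def2-TZVP the ranking is unchanged in 285, reversed in none and lost, as too close, in 15; that count includes this pair.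

Looking ahead to the next pair of this class, the difference at M06-2X/def2-TZVP is kept as the estimate at ωB97M-V/def2-TZVP, with 0.5 kcal/mol either way covering eight cases out of ten; of the 300 ranked pairs the ranking survives in 285; the 0.2 kcal/mol of a difference compares with 0.9 kcal/mol for a reaction energy on its own: at least double; whether either level is right in itself, these counts do not say.

Carried over unchanged, this pair's difference would be off by 0.1 kcal/mol, within the 0.5 kcal/mol allowed; the isobutyl member stays the lower member, at M06-2X/def2-TZVP and at ωB97M-V/def2-TZVP.

How often such an estimate holds was counted on some computed cases of the class; for further cases it may hold less often.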